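`COC(=O)[C:2]1=[C:6](c2ccoc2)[C@@H:7]2CC[C@H:4]1[C:8]2=[O:9]`

Take the bonds C7-C8 and C4-C8, and keep your eye on them in this reaction: `COC(=O)[C:2]1=[C:6](c2ccoc2)[C@@H:7]2CC[C@H:4]1[C:8]2=[O:9]>>COC(=O)[C:2]1=[CH:4]CC[CH:7]=[C:6]1c1ccoc1.[C-:8]#[O+:9]`. As drawn, from left to right, this step is a cheletropic loss of carbon monoxide from a cyclic ketone to a diene.

What is the reactant? You are looking at a bicyclic ketone in which three bridges join the ring-junction carbons C4 and C7. One bridge is the lone carbonyl carbon C8, which carries O9. The second is a pair of methylene groups. The third is the pair of carbons C2 and C6, joined by a double bond. What sits on these atoms? C2 bears a methyl ester group, and C6 bears a furan ring, attached through a ring carbon one atom removed from the furan oxygen. C4 and C7 each carry one hydrogen, and C8 carries no hydrogen at all.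

Which bonds have to change? C7-C8 breaks, and C4-C8 breaks: these are the only two links between the carbonyl carbon and the rest of the skeleton. No new bond forms between atoms that were apart. The remaining changes are changes of order. C7-C6 rises to a double bond, C2-C4 rises to a double bond, and C6-C2 drops to a single bond. C8-O9, drawn double in the ketone, is drawn triple in the carbon monoxide that departs.

And what is new in the organic product? You now have one six-membered ring, holding the diene C4, C2, C6, C7, and C4 and C7 have each become alkene carbons with one hydrogen.

On geometries from B3LYP-D3(BJ)/def2-SVP throughout: electronic energies in the gas phase, with barriers from the reactant at its lowest located minimum. The barrier of this step: 40.5 kcal/mol at B3LYP-D3(BJ)/def2-SVP; 41.3 kcal/mol at ωB97M-V/def2-TZVP; the move, +0.8 kcal/mol. Over 378 steps of the class, computed alike, that change has a median of +2.5 kcal/mol; its middle eight tenths run from +1.2 kcal/mol to +3.4 kcal/mol: this step lies under the lower end of that span. What to allow for on a next step of this class computed alike: 1.3 kcal/mol around the barrier at B3LYP-D3(BJ)/def2-SVP with the class's median added, as in eight of ten or more of these steps. On this step itself 40.5 kcal/mol with the median added gives 43.0 kcal/mol, 1.7 kcal/mol from the 41.3 kcal/mol at ωB97M-V/def2-TZVP: outside that allowance.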